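`CO[CH2:3][C:9][N:5](C)C`

Start with what the drawing gives. C9 has two neighbours, the nitrogen N5 of a dimethylamino group and the carbon C3. C3 is a methylene carbon that carries a methoxy group and two hydrogens, one of them H3. C9 has no hydrogen at all. The reaction as drawn is `CO[CH2:3][C:9][N:5](C)C>>CO/[CH:3]=[CH:9]/[N:5](C)C`. As drawn, from left to right, this step is a 1,2-shift of hydrogen in a singlet carbene.

On the right of the arrow, the former H3 sits on C9, and a double bond joins C3 and C9. The methoxy group stays on C3 and the dimethylamino group stays on C9. So H3-C9 forms, H3-C3 breaks and C3-C9 rises to a double bond. C9-N5 is drawn as a single bond on both sides of the arrow. Each carbon of the new double bond ends up with one hydrogen and one group joined through another element: C3 has the methoxy oxygen, C9 has N5. What a chemist planning with this carbene wants from the calculation is the cost of moving H3 from one carbon to its neighbour, and the shape of the path on the way.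

The setting, unless another is named: electronic energy, B3LYP-D3(BJ)/def2-SVP, the gas phase, with a barrier measured from the minimum at the reactant end of the path. By bond order is meant the Wiberg bond order in the IAO basis.

The atom to follow along the path is H3, and the bonds to watch are H3-C3 and H3-C9. In the calculation, at 8% of the stretch of the path in which the bonds change, the electronic energy at B3LYP-D3(BJ)/def2-SVP in the gas phase is 9.2 kcal/mol above the minimum at the reactant end of the path, with H3-C9 at 1.77 Å (bond order 0.08), H3-C3 at 1.14 Å (0.83).

Where does the transition state lie? The transition state lies at 54% of the stretch of the path in which the bonds change. And what do the two bonds to H3 look like at that spot? At 54% of the stretch of the path in which the bonds change, the electronic energy at B3LYP-D3(BJ)/def2-SVP in the gas phase is 25.3 kcal/mol above the minimum at the reactant end of the path, with H3-C9 at 1.32 Å (bond order 0.47), H3-C3 at 1.38 Å (0.42).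

How high is the climb to it? The climb comes out as a 25.3 kcal/mol barrier at B3LYP-D3(BJ)/def2-SVP in the gas phase, in electronic energy, above the minimum at the reactant end of the path. Beside it stands a 28.0 kcal/mol barrier at ωB97M-V/def2-TZVP//B3LYP-D3(BJ)/def2-SVP in the gas phase, in electronic energy, above the minimum at the reactant end of the path.

Is this transition state early or late? Early or late is judged here by the bond orders: on average the two forming and breaking bonds have come 51% of their way at the transition state (early under 40%, late over 60%), which makes it central; the place on the way, in per cent of the stretch, is a second measure. The path runs in one stage.

Beyond the saddle point, H3 is again the atom to look at. Along the computed path, at 72% of the stretch of the path in which the bonds change, the electronic energy at B3LYP-D3(BJ)/def2-SVP in the gas phase is 19.4 kcal/mol above the minimum at the reactant end of the path, with H3-C9 at 1.22 Å (bond order 0.70), H3-C3 at 1.56 Å (0.20). The point at 72% of that stretch is not the path's end: its energy stands 53.9 kcal/mol above the minimum at the product end of the path. The calculation gives a reaction energy of -34.5 kcal/mol at B3LYP-D3(BJ)/def2-SVP in the gas phase, in electronic energy, between the minima at the two ends of the path.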